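Question: how does the reaction `CC(C)C[C:10](=[O:6])[CH:1]=[C:3]=[O:8].C[C:9](C(F)(F)F)=[O:5]>>CC(C)C[C:10]1=[CH:1][C:3](=[O:8])[O:5][C@@:9](C)(C(F)(F)F)[O:6]1` run from its reactant end to its product end, and how high is its barrier?

The bonds that have to be made are O6-C9 and C3-O5, and no bond is drawn as breaking outright. As drawn, from left to right, this step is a [4+2] cycloaddition of an alpha-oxoketene with a carbonyl compound to a 1,3-dioxin-4-one.

In `CC(C)C[C:10](=[O:6])[CH:1]=[C:3]=[O:8]`, C10 holds O6 by a double bond and carries the isobutyl group. C10 is joined to C1, C1 bears one hydrogen and is doubly bonded to C3, and C3 is doubly bonded to O8. In `C[C:9](=[O:5])C(F)(F)F`, C9 is doubly bonded to O5 and carries a methyl group and the trifluoromethyl group. O6 and C3 lie in `CC(C)CC(=O)C=C=O`; C9 and O5 lie in `CC(=O)C(F)(F)F`. Each new bond therefore links the two molecules.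

The ring of `CC(C)C[C:10]1=[CH:1][C:3](=[O:8])[O:5][C@@:9](C)(C(F)(F)F)[O:6]1` has six members. Going round it from C10, one passes C1, C3, O5, C9 and O6. Besides the two new bonds, C9-O5 drops to a single bond, O6-C10 drops to a single bond, C1-C3 drops to a single bond, and C10-C1 rises to a double bond. In the drawn product C9 carries four different substituents: O5, O6, a methyl group and the trifluoromethyl group.

The drawing gives the two ends of the step and nothing between them. What it leaves open is where the transition state lies, what the barrier is, and how the two new bonds relate along the path.

Now for the path itself. Energies are given in electronic energy at B3LYP-D3(BJ)/def2-SVP in the gas phase, unless something else is named, and a barrier is counted from the complex of the two partners. By bond order is meant the Wiberg bond order in the IAO basis, by charge the IAO charge.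

In the calculation, the pairs to watch are O6 with C9 and C3 with O5: at 24% of the stretch of the path in which the bonds change the electronic energy at B3LYP-D3(BJ)/def2-SVP in the gas phase is 6.7 kcal/mol above the complex of the two partners, with O6-C9 at 2.22 Å (bond order 0.12), C3-O5 at 2.30 Å (0.09).

Where does the transition state lie? The transition state lies at 45% of the stretch of the path in which the bonds change. Judged by how far the bond changes have come, the transition state is early.

How high does the energy stand there? The computed climb is a barrier of 7.6 kcal/mol in electronic energy above the complex of the two partners at B3LYP-D3(BJ)/def2-SVP in the gas phase. Right beside it comes a barrier of 10.5 kcal/mol in electronic energy above the complex of the two partners at ωB97M-V/def2-TZVP//B3LYP-D3(BJ)/def2-SVP in the gas phase.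

Do O6-C9 and C3-O5 change together or one after the other? Along the path O6-C9 and C3-O5 change together. Now compare the two new bonds at the saddle point itself. At the transition state, O6-C9 and C3-O5 are about equally far along.

Then look once more at O6, C9, C3 and O5: at 74% of the stretch of the path in which the bonds change the electronic energy at B3LYP-D3(BJ)/def2-SVP in the gas phase is 0.5 kcal/mol above the complex of the two partners, with O6-C9 at 1.73 Å (bond order 0.60), C3-O5 at 1.71 Å (0.57).

At 74% of that stretch the path is not yet at its end: the energy there lies 21.7 kcal/mol above the minimum at the product end of the path. Overall, the step has a reaction energy of -21.2 kcal/mol in electronic energy between the minima at the two ends of the path at B3LYP-D3(BJ)/def2-SVP in the gas phase.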